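What is the barrier of the step `C[C:9](=[CH2:3])[CH2:8][Se@:6](C)=[O:2]>>C[C:9]([CH2:3][O:2][Se:6]C)=[CH2:8]`, and how does that number depend on the kind of energy and the level of theory?

Se6 carries a methyl group, the oxygen O2 and the methylene carbon C8. C8 is bonded to C9, which bears a methyl group and a double bond to the methylene end C3. In the product, O2 sits between C3 and Se6, and Se6 keeps its methyl group. As drawn, C3-O2 forms and C8-Se6 breaks, while C9-C8 rises to a double bond. C3-C9 and Se6-O2 each drop to a single bond. The reacting atoms form a ring of five atoms at the transition state.

The step drawn here, read from left to right, is a [2,3]-sigmatropic rearrangement of an allylic sulfoxide or selenoxide (the Mislow-Evans type).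

From the structures, the forecaster expected the weak carbon-selenium bond to make the step easier than its sulfur analogue. The methyl group on C9 was expected to ease the step slightly. The forecaster reasoned that the selenoxide would be poorly stabilised by its polarised dative selenium-oxygen bond. It reasoned that trading that bond and the weak carbon-selenium bond for a strong carbon-oxygen bond should put the product below the reactant. The unchanged substitution of the alkene should help as well.

What follows is electronic energy at ωB97M-V/def2-TZVP on geometries from B3LYP-D3(BJ)/def2-SVP in the gas phase, with each barrier counted from the reactant at its lowest located minimum, wherever nothing else is named. The answer to the first part of the question is a 19.6 kcal/mol barrier above the reactant at its lowest located minimum, in electronic energy at ωB97M-V/def2-TZVP//B3LYP-D3(BJ)/def2-SVP in the gas phase. The blind forecast of 18.0 kcal/mol for the barrier in electronic energy above the reactant at its lowest located minimum at ωB97M-V/def2-TZVP//B3LYP-D3(BJ)/def2-SVP in the gas phase turned out 1.6 kcal/mol too low, which counts as a hit.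

Now the kind of energy. The first correction gives a 19.0 kcal/mol barrier above the reactant at its lowest located minimum, in electronic energy with zero-point energy at ωB97M-V/def2-TZVP//B3LYP-D3(BJ)/def2-SVP in the gas phase. Enthalpy comes next, with an 18.7 kcal/mol barrier above the reactant at its lowest located minimum, in enthalpy at ωB97M-V/def2-TZVP//B3LYP-D3(BJ)/def2-SVP in the gas phase. The harmonic treatment of free energy gives a 19.4 kcal/mol barrier above the reactant at its lowest located minimum, in free energy (harmonic, 1 atm) at ωB97M-V/def2-TZVP//B3LYP-D3(BJ)/def2-SVP in the gas phase. Treating the low modes after Grimme gives a 19.2 kcal/mol barrier above the reactant at its lowest located minimum, in free energy (low modes after Grimme, 1 atm) at ωB97M-V/def2-TZVP//B3LYP-D3(BJ)/def2-SVP in the gas phase.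

For dissolved species, the standard state of a free energy is the fixed concentration at which that free energy is quoted, in place of a fixed gas pressure. On that footing, the harmonic treatment gives a 19.4 kcal/mol barrier above the reactant at its lowest located minimum, in free energy (harmonic, 1 M) at ωB97M-V/def2-TZVP//B3LYP-D3(BJ)/def2-SVP in the gas phase. The treatment after Grimme gives a 19.2 kcal/mol barrier above the reactant at its lowest located minimum, in free energy (low modes after Grimme, 1 M) at ωB97M-V/def2-TZVP//B3LYP-D3(BJ)/def2-SVP in the gas phase.

The second part of the question concerns the level of theory. On the geometries optimised at B3LYP-D3(BJ)/def2-SVP, the saddle point's and those of the minima on both sides, the barrier in electronic energy above the reactant at its lowest located minimum in the gas phase comes to 11.5 kcal/mol at B3LYP-D3(BJ)/def2-SVP, 12.7 kcal/mol at B3LYP/6-31G(d), 13.9 kcal/mol at B3LYP-D3(BJ)/def2-TZVP, 20.8 kcal/mol at ωB97X-D/def2-TZVP and 19.6 kcal/mol at ωB97M-V/def2-TZVP. Taking the levels one at a time, set against B3LYP-D3(BJ)/def2-SVP, B3LYP/6-31G(d)//B3LYP-D3(BJ)/def2-SVP raises the barrier, counted from the reactant at its lowest located minimum, by 1.2 kcal/mol; both barriers are in electronic energy in the gas phase. Next, set against B3LYP-D3(BJ)/def2-SVP, B3LYP-D3(BJ)/def2-TZVP//B3LYP-D3(BJ)/def2-SVP raises the barrier, counted from the reactant at its lowest located minimum, by 2.4 kcal/mol; both barriers are in electronic energy in the gas phase. Finally, set against B3LYP-D3(BJ)/def2-SVP, ωB97X-D/def2-TZVP//B3LYP-D3(BJ)/def2-SVP raises the barrier, counted from the reactant at its lowest located minimum, by 9.3 kcal/mol; both barriers are in electronic energy in the gas phase.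

The step leads on to the product. The path ends with a reaction energy of -14.9 kcal/mol between the minima at the two ends of the path, in electronic energy at ωB97M-V/def2-TZVP//B3LYP-D3(BJ)/def2-SVP in the gas phase. The calculation also has a reaction energy of -13.9 kcal/mol between the reactant and the product, each at its lowest located minimum, in electronic energy at ωB97M-V/def2-TZVP//B3LYP-D3(BJ)/def2-SVP in the gas phase. The geometry's own level has a reaction energy of -19.4 kcal/mol between the minima at the two ends of the path, in electronic energy at B3LYP-D3(BJ)/def2-SVP in the gas phase. As for the energy of the whole step, the blind forecast of -10.0 kcal/mol for the reaction energy in electronic energy between the reactant and the product, each at its lowest located minimum at ωB97M-V/def2-TZVP//B3LYP-D3(BJ)/def2-SVP in the gas phase turned out 3.9 kcal/mol too high.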